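On seeing `C/[N:5]=[C:7](C)/[CH:4]=[C:6](/c1ccccc1F)[CH3:3]>>C[NH:5]/[C:7](C)=[CH:4]\[C:6](c1ccccc1F)=[CH2:3]`, the forecaster pictured a closed loop of H3, C3, C6, C4, C7 and N5 with the hydrogen passing across it.

As drawn, from left to right, this step is a [1,5] sigmatropic shift of hydrogen from a methyl group, cis to the imine carbon and facing the lone pair of nitrogen, to the nitrogen of a 1-azadiene, giving a dienamine.

The drawing is easy to read. C3 is a methyl carbon on C6, and C6 also carries the ortho-fluorophenyl ring. C7 bears a methyl group, and N5 bears another. H3 starts on C3 and ends on N5, so H3-C3 breaks and H3-N5 forms. In the drawn product, C3-C6 and C4-C7 have gained double-bond character, while C6-C4 and C7-N5 have dropped to single bonds. The imine on the left has become an amine nitrogen joined to a diene chain with a methylene end.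

The forecaster reasoned that the cost would come from a carbon-hydrogen bond largely broken at the saddle while the new bond would be only partly formed. It argued that nitrogen would take the hydrogen more readily than a carbon end, thanks to its lone pair and the polar character of the forming bond. The forecaster judged that the methyl groups and the fluorinated ring would alter this only mildly. It expected a barrier somewhat below that of an all-carbon shift, and it thought the tight cyclic geometry would add a little in entropy cost.

The forecaster then turned to the saddle itself. It pictured the bonding there as roughly symmetric, with H3 near the midpoint between its two partners. Both bonds should be stretched, the breaking one beyond its normal length and the forming one still long. The forecaster reasoned that the naturally shorter nitrogen-hydrogen bond would leave H3-N5 somewhat shorter than H3-C3 at the saddle. It concluded that the transition state would be central.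

Now for the calculation, starting with the height of the climb. The setting, unless another is named: free energy (low modes after Grimme, 1 atm), ωB97M-V/def2-TZVP//B3LYP-D3(BJ)/def2-SVP, the gas phase, with a barrier measured from the minimum at the reactant end of the path.

The hydrogen transfer costs a 24.5 kcal/mol barrier in free energy (low modes after Grimme, 1 atm) above the minimum at the reactant end of the path at ωB97M-V/def2-TZVP//B3LYP-D3(BJ)/def2-SVP in the gas phase. The blind forecast of 31.0 kcal/mol for the barrier in free energy (low modes after Grimme, 1 atm) above the minimum at the reactant end of the path at ωB97M-V/def2-TZVP//B3LYP-D3(BJ)/def2-SVP in the gas phase lies 6.5 kcal/mol over the calculated value.

For the step as a whole, the calculation arrives at a reaction energy that comes to 2.8 kcal/mol in free energy (low modes after Grimme, 1 atm) between the minima at the two ends of the path at ωB97M-V/def2-TZVP//B3LYP-D3(BJ)/def2-SVP in the gas phase. Between the two ends, the path has a single stage.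

Next come the two bonds to the moving hydrogen. The path opens with H3-C3 measuring 1.10 Å at the reactant end of the path. The optimised saddle point has H3-C3 measuring 1.39 Å at the transition state. The forecast of 1.40 Å for H3-C3 is 0.01 Å longer than the calculated value and counts as a hit.

The same structure carries H3-N5 measuring 1.31 Å. The forecast of 1.32 Å for H3-N5 is 0.01 Å longer than the calculated value and counts as a hit.

The path closes with H3-N5 measuring 1.02 Å at the product end of the path.

A chemist also wants to know how much bonding is left at the top of the climb, and that needs a different yardstick from distance. Here bond orders are Wiberg bond orders in the IAO basis and charges are IAO charges, at B3LYP-D3(BJ)/def2-SVP.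

Around the moving hydrogen, the saddle point has an H3-C3 bond order of 0.45 at the transition state and an H3-N5 bond order of 0.44. Along the backbone of the loop, the computed structure shows a C3-C6 bond order of 1.29 and a C4-C7 bond order of 1.30. Beside them stand a C6-C4 bond order of 1.45 and a C7-N5 bond order of 1.51.

The charges on the three atoms at the heart of the transfer can be read in pairs. The moving atom appears as H3 with a charge of 0.16 e at the reactant end of the path and H3 with a charge of 0.21 e at the transition state. The carbon it leaves appears as C3 with a charge of -0.40 e at the reactant end of the path and C3 with a charge of -0.47 e at the transition state. The nitrogen that receives it appears as N5 with a charge of -0.30 e at the reactant end of the path and N5 with a charge of -0.28 e at the transition state.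

That leaves the question of where the saddle point stands on the road between the two ends. H3-C3 has covered 53% of the way to its product bond order. H3-N5 has covered 49% of the way to its product bond order. H3-C3 and H3-N5 are about equally far along at the transition state, with a synchronicity of 0.97 at the transition state. The two forming and breaking bonds have made 51% of their change in bond order on average at the transition state.

The blind forecast that the transition state would be central holds: the saddle point is central.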